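`Fc1ccc([N:2]=[N+:8]=[N-:9])cc1.C[C:4]#[CH:5]`

One group changes between these two reactions: the group on C4. In the methyl member, the aryl azide `Fc1ccc([N:2]=[N+:8]=[N-:9])cc1` meets the alkyne `C[C:4]#[CH:5]`, as drawn in `Fc1ccc([N:2]=[N+:8]=[N-:9])cc1.C[C:4]#[CH:5]>>C[c:4]1[n:9][n:8][n:2](-c2ccc(F)cc2)[cH:5]1`. In the methylthio member, the same azide meets `CS[C:4]#[CH:5]`, as drawn in `Fc1ccc([N:2]=[N+:8]=[N-:9])cc1.CS[C:4]#[CH:5]>>CS[c:4]1[n:9][n:8][n:2](-c2ccc(F)cc2)[cH:5]1`.

Each reaction joins a chain of three nitrogens to a carbon-carbon triple bond and closes a five-membered ring. N2 carries the fluorophenyl ring, N9 is the other end of the chain, and N8 stands between them. N2-C5 forms and N9-C4 forms. The varied group sits directly on C4, an atom that gains a bond, and C5, the other carbon that gains one, is its neighbour.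

What does this one swap do to the barrier? What happens at the transition state to the bond reaching C4, and to the one reaching C5? Where does the step end?

The barrier comes next, and with it the energies: what follows is electronic energy at ωB97M-V/def2-TZVP on geometries from B3LYP-D3(BJ)/def2-SVP in the gas phase, with each barrier counted from the separated molecules, wherever nothing else is named. In the calculation, going from the methyl member to the methylthio member lowers the barrier in electronic energy above the separated molecules at ωB97M-V/def2-TZVP//B3LYP-D3(BJ)/def2-SVP in the gas phase by 2.2 kcal/mol, from 20.9 kcal/mol to 18.7 kcal/mol.

Now the transition state of each member, one bond at a time. The group stands on C4. The bond to ask about next is N9-C4, the one that reaches the substituted carbon. In the optimised structures, N9-C4 at the transition state of the methylthio member, 2.23 Å, is longer than that bond at the transition state of the methyl member, 2.15 Å.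

C5 carries a hydrogen in both members. What of N2-C5, the bond that reaches it? N2-C5 at the transition state of the methylthio member, 2.15 Å, is shorter than that bond at the transition state of the methyl member, 2.21 Å.

How do the two distances compare inside one transition state? N2-C5 at the transition state of the methyl member, 2.21 Å, is longer than N9-C4, 2.15 Å, while N9-C4 at the transition state of the methylthio member, 2.23 Å, is longer than N2-C5, 2.15 Å.

Distance is one gauge of a forming bond. Bond order is another, and the bond orders are of Wiberg's kind, in the IAO basis, at B3LYP-D3(BJ)/def2-SVP. Which new bond has come further by that gauge in each member? At the transition state of the methyl member, N9-C4 and N2-C5 are about equally far along, and N2-C5 and N9-C4 are about equally far along at the transition state of the methylthio member. Set side by side, the two members are about the same in the share of its change in bond order that N2-C5 has made and the share of its change in bond order that N9-C4 has made, all at the transition state.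

Where on the path does each transition state stand? The transition state is early in both members.

The step closes the ring in both members, and the varied group stays on C4 in each product. At that end of the path, the reaction energy in electronic energy between the separate, relaxed molecules of the two sides at ωB97M-V/def2-TZVP//B3LYP-D3(BJ)/def2-SVP in the gas phase for the methyl member, -71.1 kcal/mol, and that for the methylthio member, -71.3 kcal/mol, are about the same.

Does the barrier go along with the N9-C4 distance at the transition state?

In this pair the lower barrier in electronic energy above the separated molecules at ωB97M-V/def2-TZVP//B3LYP-D3(BJ)/def2-SVP in the gas phase goes with the longer N9-C4 distance at the transition state.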